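`F/[CH:7]=[CH:1]/[CH:9]=[CH2:3].C[N:4]=[O:5]`

A fluorine sits on C7, one end carbon of the diene, and a methyl group sits on N4 of the partner: `F/[CH:7]=[CH:1]/[CH:9]=[CH2:3].C[N:4]=[O:5]>>C[N:4]1[C@@H:7](F)[CH:1]=[CH:9][CH2:3][O:5]1`. As drawn, from left to right, this step is a hetero-Diels-Alder reaction of a diene with a heterodienophile.

The diene `[CH2:3]=[CH:9]/[CH:1]=[CH:7]/F` has four carbons in a row: C7, C1, C9 and C3. C7 carries the fluorine and one hydrogen, while C3 at the other end is a plain methylene end with two hydrogens. The inner carbons, C1 and C9, carry one hydrogen each. The C7-C1 double bond is drawn trans. The heterodienophile `C[N:4]=[O:5]` is nitrosomethane: a nitrogen-oxygen double bond with the methyl group on N4 and no substituent on O5.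

N4 and O5 are the two atoms that attach to the ends of the diene. Nitrogen goes to the carbon that bears the fluorine, and oxygen goes to the methylene end. Two bonds form: C7-N4 forms, and C3-O5 forms. Inside the diene, C7-C1 drops to a single bond, C9-C3 drops to a single bond, and C1-C9 rises to a double bond. In the partner, N4-O5 drops to a single bond. At the saddle point the reacting atoms form a ring of six atoms, and the transition state is exo.

The product `C[N:4]1[O:5][CH2:3][CH:9]=[CH:1][C@@H:7]1F` is a six-membered ring with nitrogen and oxygen side by side in it. C7 now bears the fluorine, a hydrogen and N4, and it is drawn as a stereocentre with one defined configuration. N4 keeps its methyl group, and O5 now bears C3.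

Both barriers are electronic energies in the gas phase, counted from the separated molecules, on geometries from B3LYP-D3(BJ)/def2-SVP. This step's barrier reads 11.1 kcal/mol at B3LYP-D3(BJ)/def2-SVP and 15.3 kcal/mol at B3LYP-D3(BJ)/def2-TZVP, a move by +4.2 kcal/mol. Of its class 638 steps are computed alike: for them that move has a median of +3.9 kcal/mol, and eight of ten lie between +3.0 kcal/mol and +4.9 kcal/mol: this step lies inside that span. What to allow for on a next step of this class computed alike: 1.0 kcal/mol around the barrier at B3LYP-D3(BJ)/def2-SVP with the class's median added, as in eight of ten or more of these steps. On this step itself 11.1 kcal/mol with the median added gives 15.0 kcal/mol, 0.3 kcal/mol from the 15.3 kcal/mol at B3LYP-D3(BJ)/def2-TZVP: within that allowance.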